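`Cl[C:4]([CH:6]=[CH2:7])=[CH2:3].COC(=O)[CH:1]=[CH2:8]`

Two carbon-carbon bonds have to be made in this step and none has to be broken outright: C7-C1 forms and C3-C8 forms. The partners are the chloro-substituted diene `Cl[C:4]([CH:6]=[CH2:7])=[CH2:3]` and the acrylate ester `COC(=O)[CH:1]=[CH2:8]`. In the diene, C7 and C3 are the two methylene ends, C6 and C4 are the inner carbons, and C4 bears the chlorine. In the ester, C1 carries the methoxycarbonyl group and C8 is the methylene end. As the new bonds close, C7-C6 drops to a single bond, C4-C3 drops to a single bond and C1-C8 drops to a single bond, while C6-C4 rises to a double bond. The product `COC(=O)[C@@H:1]1[CH2:7][CH:6]=[C:4](Cl)[CH2:3][CH2:8]1` is a cyclohexene in which the chlorine stands on the double bond and the ester group stands on C1.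

At the saddle point the reacting atoms form a ring of six atoms; the arrangement is endo and the diene is s-cis. The stationary points of the step were optimised once only, at B3LYP-D3(BJ)/def2-SVP in the gas phase, and every other level treated below is a single point on those structures. For this discussion, the level is B3LYP-D3(BJ)/def2-SVP in the gas phase and the energies are given in electronic energy, unless something else is named; a barrier is counted from the separated molecules.

What remains open is a matter of numbers. How high is the barrier of this step, and by how much does the value depend on the level that evaluates it? Which way does each change of level act?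

The shifts are taken up before the barriers themselves. With the dispersion correction left out of the geometry's own level, set against B3LYP-D3(BJ)/def2-SVP, B3LYP/def2-SVP//B3LYP-D3(BJ)/def2-SVP raises the barrier, counted from the separated molecules, by 9.4 kcal/mol, both in electronic energy in the gas phase. Next comes a different functional with the basis set retained: set against B3LYP-D3(BJ)/def2-SVP, ωB97X-D/def2-SVP//B3LYP-D3(BJ)/def2-SVP raises the barrier, counted from the separated molecules, by 4.3 kcal/mol, both in electronic energy in the gas phase. With the triple-zeta basis set in its place, set against B3LYP-D3(BJ)/def2-SVP, ωB97X-D/def2-TZVP//B3LYP-D3(BJ)/def2-SVP raises the barrier, counted from the separated molecules, by 7.5 kcal/mol, both in electronic energy in the gas phase. For the remaining level, set against B3LYP-D3(BJ)/def2-SVP, ωB97M-V/def2-TZVP//B3LYP-D3(BJ)/def2-SVP raises the barrier, counted from the separated molecules, by 6.9 kcal/mol, both in electronic energy in the gas phase.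

The barriers can now be set down in the same order. The reference value is a barrier of 10.1 kcal/mol in electronic energy above the separated molecules at B3LYP-D3(BJ)/def2-SVP in the gas phase. The single point with the correction removed yields a barrier of 19.5 kcal/mol in electronic energy above the separated molecules at B3LYP/def2-SVP//B3LYP-D3(BJ)/def2-SVP in the gas phase. The third entry is a barrier of 14.5 kcal/mol in electronic energy above the separated molecules at ωB97X-D/def2-SVP//B3LYP-D3(BJ)/def2-SVP in the gas phase. The calculation then returns a barrier of 17.6 kcal/mol in electronic energy above the separated molecules at ωB97X-D/def2-TZVP//B3LYP-D3(BJ)/def2-SVP in the gas phase. The series of barriers closes with a barrier of 17.0 kcal/mol in electronic energy above the separated molecules at ωB97M-V/def2-TZVP//B3LYP-D3(BJ)/def2-SVP in the gas phase.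

How much energy separates the two sides of the step? The geometry's own level has a reaction energy in electronic energy between the separate, relaxed molecules of the two sides at B3LYP-D3(BJ)/def2-SVP in the gas phase that comes to -48.0 kcal/mol. The corresponding single point is a reaction energy in electronic energy between the separate, relaxed molecules of the two sides at B3LYP/def2-SVP//B3LYP-D3(BJ)/def2-SVP in the gas phase that comes to -40.2 kcal/mol. After it stands a reaction energy in electronic energy between the separate, relaxed molecules of the two sides at ωB97X-D/def2-SVP//B3LYP-D3(BJ)/def2-SVP in the gas phase that comes to -55.6 kcal/mol. The fourth value is a reaction energy in electronic energy between the separate, relaxed molecules of the two sides at ωB97X-D/def2-TZVP//B3LYP-D3(BJ)/def2-SVP in the gas phase that comes to -48.0 kcal/mol. The final entry is a reaction energy in electronic energy between the separate, relaxed molecules of the two sides at ωB97M-V/def2-TZVP//B3LYP-D3(BJ)/def2-SVP in the gas phase that comes to -48.2 kcal/mol.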